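Start with me at the reactant end of the path, where every bond stands as drawn on the left of this scheme: `CCO[C:13]1=[CH:12][CH:5]=[C:3](C)[CH2:4][CH2:7]1.[CH:8]#[CH:10]>>CCO[c:13]1[cH:12][cH:5][c:3](C)[cH:4][cH:7]1.[CH2:8]=[CH2:10]`. As drawn, from left to right, this step is a transfer of two hydrogens from a cyclohexadiene to an alkyne, drawn as one step.

Now read the left side with care, atom by atom. You have a six-membered ring. C13 carries the ethoxy group, C3 carries the methyl group, and double bonds join C13 to C12 and C5 to C3. The remaining two ring carbons, C4 and C7, are neighbours, and each holds a hydrogen you need to follow: H4 on C4, H7 on C7. The second molecule has two carbons, C8 and C10, joined by a triple bond.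

Now the right side. The same six ring atoms form a benzene ring, with the ethoxy group still on C13 and the methyl group still on C3. C8 and C10 are joined by a double bond, the former H4 sits on C8, and the former H7 sits on C10. What must change, then? Two bonds break, H4-C4 and C7-H7, and two bonds form, H4-C8 and H7-C10. Keep those four labels in front of you.

Bond orders are Wiberg bond orders in the IAO basis. Do H4-C8 and H7-C10 change together, or one after the other? Along the path H4-C8 and H7-C10 change together. And the pair on the ring side, H4-C4 and C7-H7? Along the path H4-C4 and C7-H7 change together. The path has a single stage.

Now you need energies. The setting, unless another is named: electronic energy, B3LYP-D3(BJ)/def2-SVP, the gas phase, with a barrier measured from the complex of the two partners. Look at H4 and H7 and at the four carbons C4, C7, C8 and C10. In the calculation, at 26% of the stretch of the path in which the bonds change, the electronic energy at B3LYP-D3(BJ)/def2-SVP in the gas phase is 20.2 kcal/mol above the complex of the two partners, with H4-C8 at 1.75 Å (bond order 0.10), H7-C10 at 1.75 Å (0.10), H4-C4 at 1.12 Å (0.83), C7-H7 at 1.12 Å (0.83).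

Where does the transition state lie? The transition state lies at 50% of the stretch of the path in which the bonds change. How high does it stand? The calculation finds a barrier that comes to 27.6 kcal/mol above the complex of the two partners, in electronic energy at B3LYP-D3(BJ)/def2-SVP in the gas phase. Beside that value stands a barrier that comes to 37.2 kcal/mol above the complex of the two partners, in electronic energy at ωB97M-V/def2-TZVP//B3LYP-D3(BJ)/def2-SVP in the gas phase. How much of their change have the four bonds made by then? The four forming and breaking bonds have made 35% of their change in bond order at the transition state, on average: by that measure (under 40% early, over 60% late) it is early; where it lies on the way, in per cent of the stretch, is another measure. And how do the four compare with one another at that point? At the transition state, H4-C8, H7-C10, H4-C4 and C7-H7 are about equally far along.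

Now pass the transition state and look at C8, C10, C4 and C7 again. Here, at 98% of the stretch of the path in which the bonds change, the electronic energy at B3LYP-D3(BJ)/def2-SVP in the gas phase is 28.3 kcal/mol below the complex of the two partners, with H4-C8 at 1.09 Å (bond order 0.90), H7-C10 at 1.09 Å (0.90), H4-C4 at 1.84 Å (0.05), C7-H7 at 1.84 Å (0.05). At 98% of that stretch the path is not yet at its end: the energy there lies 22.9 kcal/mol above the minimum at the product end of the path. For the step as drawn, the calculation gives a reaction energy that comes to -51.2 kcal/mol between the minima at the two ends of the path, in electronic energy at B3LYP-D3(BJ)/def2-SVP in the gas phase.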